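`C=C(C)[C@@H]1C[C@@]2([C:1](C)=[O:7])C[C@@H](O)C[C@@]2(C)C[C@@H]1O.[FeH2:5]<-1<-2(<-[C-]#[O+])<-[P:8](CC[NH:3]1CC[P:4]2(C)C)(C)C`

Iron Fe5 carries the hydrides H5a and H5b, and the whole step is built around them: `C=C(C)[C@@H]1C[C@@]2([C:1](C)=[O:7])C[C@@H](O)C[C@@]2(C)C[C@@H]1O.[FeH2:5]<-1<-2(<-[C-]#[O+])<-[P:8](CC[NH:3]1CC[P:4]2(C)C)(C)C>>C=C(C)[C@@H]1C[C@@]2([C@@H:1](C)[O-:7])C[C@@H](O)C[C@@]2(C)C[C@@H]1O.[FeH+:5]<-1<-2(<-[C-]#[O+])<-[P:8](CC[NH:3]1CC[P:4]2(C)C)(C)C`. The ligands on Fe5 at the start include carbon monoxide and an amine pincer with two dimethylphosphino arms. In that pincer, N3 carries H3 and is linked by ethylene chains to the phosphorus atoms P4 and P8. At the start the two drawn molecules form one complex. The partner is a methyl ketone, with C1 double-bonded to O7, attached to a ring carbon where a six-membered ring joins a five-membered ring. Each ring of this frame carries a hydroxyl group, and the six-membered ring also bears an isopropenyl group. What happens here is the shift of a hydride from a pincer complex of iron to a carbonyl group, as far as the ion pair. By the drawing, C1-H5b forms, and Fe5-H5b breaks. In the final form, C1 carries O7, the former H5b, a methyl group and the ring carbon. The origin of energies and coordinates is a neural network potential, OrbMol v2. All three points were computed with paired spins, as a singlet.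

The forecaster was given the drawing, the kind of step, the method and a note on the starting form, but no number. The forecaster reasoned that carbon monoxide and the phosphine arms made the iron electron-rich, which left H5b a loose, nucleophilic hydride able to reach C1 without the ketone first attaching to iron, though it was probably mistaken about carbon monoxide, a π acceptor that draws electron density from the metal. It took H3 as the key helper, holding O7 through a hydrogen bond as charge built there, while the hydride moved first and the proton stayed on N3. It judged C1 hindered and unactivated beside its quaternary ring carbon, which pushed the barrier up somewhat, though the small methyl groups on phosphorus limited clashes with the ring frame. It pictured the final form as a cationic iron with a vacant site, paired with a basic alkoxide held only by that hydrogen bond, and it reckoned this moderately uphill in the gas phase, softened by the attraction between the charges and perhaps by the remote hydroxyl groups. An uphill step, it argued, should reach the top of its barrier somewhat late, with C1-H5b already fairly short and Fe5-H5b stretched past its normal length.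

OrbMol v2 imitates ωB97M-V/def2-TZVPD, and a small network trained at that level on like steps corrected its electronic energies. The energies come first in this answer. Gas-phase electronic energy is meant, measured from the first minimum. The step climbs over an activation barrier of 14.4 kcal/mol. The barrier counts from one conformer and arrangement of the partners, and a lower one may exist. The guess of 14.0 kcal/mol for the barrier came out 0.4 kcal/mol too low. The end lies 13.0 kcal/mol above the start, leaving an activation barrier of 1.4 kcal/mol for the way back. On end minus start the forecaster gave 7.0 kcal/mol, which is 6.0 kcal/mol too low. One barrier of the step, forward or back, is near the method's error. The electronic energies include no zero-point energy, and a hydrogen moves in this step.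

The answer now turns to the atoms of the reacting centre. C1-H5b stands at 1.53 Å at the top of the barrier, and for C1-H5b in the transition structure the forecast stood at 1.55 Å, 0.02 Å too long. Fe5-H5b is 1.69 Å at the top of the barrier, and on Fe5-H5b at the transition state the forecaster offered 1.68 Å, which is 0.01 Å too short. O7···H3 is 1.79 Å at the top of the barrier, and at the top of the barrier N3-H3 is 1.04 Å. O7-C1 is 1.26 Å at the top of the barrier. The remaining bonds to iron complete the picture. At the top of the barrier Fe5-H5a stands at 1.52 Å. Fe5-P4 is 2.20 Å at the top of the barrier, and at the top of the barrier Fe5-P8 comes to 2.19 Å. Bond lengths at the start and the end are left out, as too few were checked. The drawing leaves it out, but at the end H5b is still held by Fe5 as well. H3 stays on N3, and at the end it holds O7 in an ion pair, and its own move was not followed. This is a single step of the cycle, from a complex taken as already formed.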